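I start from the drawing: `COC(=O)C[N+:1](=[CH2:4])[O-:7].O=[N+]([O-])[CH:9]=[CH2:2]>>COC(=O)C[N:1]1[CH2:4][C@@H:9]([N+](=O)[O-])[CH2:2][O:7]1`. N1 carries a methylene that leads to the ester group. C4 is a bare methylene end. O7 bears the formal negative charge and N1 the formal positive one. C9 carries the nitro group, and C2 is a bare methylene end.

As drawn, from left to right, this step is a 1,3-dipolar cycloaddition of a nitrone to an alkene. Partner A is `[CH2:4]=[N+:1]([O-:7])CC(=O)OC`, which bears N1, C4 and O7, and partner B is `[CH2:2]=[CH:9][N+](=O)[O-]`, which bears C2 and C9.

I commit to the bookkeeping. Two bonds must form: C4-C9 and O7-C2. C4-N1 drops to a single bond, and C9-C2 drops to a single bond. The ring of the drawn product holds five atoms: N1, C4, C9, C2 and O7.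

From these structures one would expect the nitro group to pull electron density out of the double bond. C2 should then be the carbon that accepts most readily. O7 should be the end of partner A that donates most strongly. The forecaster reasoned that O7-C2 would therefore run ahead of C4-C9 at the transition state. It expected a lopsided saddle point, with O7-C2 the short contact and C4-C9 stretched out. The forecaster assumed that the complex would already have paid part of the cost of association. It judged partner B very reactive, and it guessed a barrier from those two points.

Now I go to the saddle point. The optimised structure has C4-C9 at 2.27 Å and O7-C2 at 1.94 Å at the transition state. The forecast of 2.45 Å for C4-C9 was 0.18 Å too long. At the oxygen end, the forecast of 2.02 Å for O7-C2 was 0.08 Å too long, which counts as a hit.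

I need a measure of bonding next. The bond orders are of Wiberg's kind, in the IAO basis, at B3LYP-D3(BJ)/def2-SVP. For the new bonds, the calculation has a bond order of 0.32 for C4-C9 at the transition state and a bond order of 0.46 for O7-C2. C4-C9 has covered 31% of the way to its product bond order, and O7-C2 has covered 44% of the way to its product bond order. On the pacing of the two new bonds, the blind forecast that O7-C2 would be further along than C4-C9 at the transition state has the numbers leaning in its favour: they put O7-C2 ahead, though not by enough on every measure for a firm call. The bonds of the drawn partners show a bond order of 1.44 for C4-N1 at the transition state, a bond order of 1.43 for C9-C2 and a bond order of 1.18 for N1-O7.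

Where does that place the saddle point? The two forming bonds have made 37% of their change in bond order on average, and the saddle point is early. The path has a single stage.

Which orbital pairing lies closer? The gap from the HOMO of partner B to the LUMO of partner A at B3LYP-D3(BJ)/def2-SVP, 7.5 eV, is larger than the gap from the HOMO of partner A to the LUMO of partner B at B3LYP-D3(BJ)/def2-SVP, 3.4 eV.

Next I need the energies. Unless something else is named, barriers are counted from the complex of the two partners and given in free energy (harmonic, 1 M), in the gas phase, at B3LYP-D3(BJ)/def2-TZVP//B3LYP-D3(BJ)/def2-SVP. How high is the climb? I land on a barrier of 12.4 kcal/mol above the complex of the two partners, in free energy (harmonic, 1 M) at B3LYP-D3(BJ)/def2-TZVP//B3LYP-D3(BJ)/def2-SVP in the gas phase. The blind forecast of 16.0 kcal/mol for the barrier in free energy (harmonic, 1 M) above the complex of the two partners at B3LYP-D3(BJ)/def2-TZVP//B3LYP-D3(BJ)/def2-SVP in the gas phase was 3.6 kcal/mol too high.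

What does bending each partner into shape cost? The electronic distortion energy of partner A at B3LYP-D3(BJ)/def2-SVP in the gas phase, 12.8 kcal/mol, is larger than that of partner B, 10.2 kcal/mol. Once bent, the two partners meet with an electronic interaction energy of -26.3 kcal/mol between the two distorted partners at the transition state at B3LYP-D3(BJ)/def2-SVP in the gas phase.

Where does the step end? The path closes on a reaction energy that comes to -15.1 kcal/mol between the minima at the two ends of the path, in free energy (harmonic, 1 M) at B3LYP-D3(BJ)/def2-TZVP//B3LYP-D3(BJ)/def2-SVP in the gas phase. For steps of this kind the more reliable ωB97M-V/def2-TZVP puts the reaction energy about 11 kcal/mol lower than B3LYP-D3(BJ)/def2-TZVP does, which would make it about -26 kcal/mol in free energy for this step.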